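The bonds to be made and broken are read from the step as drawn, `C=[CH:3][N:2](C)C[C:8](N)=[O:5]>>C=[CH:3][O:5][C@:8]1(N)C[N:2]1C`. By its class are meant the steps of two public data sets, computed anew, that share its pattern of bonds formed, broken and changed in order between the same elements. The reactant is one open-chain molecule with no ring and no formal charge, and it holds a tertiary amine and a primary amide. Its nitrogen N2 bears three carbon substituents: a methyl group, the vinyl carbon C3, and a methylene group bonded to the carbonyl carbon C8. C3 is the internal carbon of the vinyl group; it carries one hydrogen and is double bonded to a terminal methylene carbon. C8 bears the doubly bonded oxygen O5 and an amino group besides that methylene group. Two bonds form, one breaks, and the carbonyl bond changes its order. N2-C8 forms, joining the amine nitrogen to the carbonyl carbon. C3-O5 forms, joining the vinyl carbon to the carbonyl oxygen. N2-C3 breaks, so the vinyl group is lost from nitrogen and stands on oxygen in the product. C8-O5 drops to a single bond. At the saddle point N2, C3, O5 and C8 form a ring of four atoms. No atom leaves the molecule, and reactant and product are isomers. New in the product is a three-membered ring of N2, C8 and the methylene carbon between them, and O5 is now a vinyl ether oxygen linking C8 to C3. N2 bears the methyl group and its two ring bonds; C8 bears O5, the amino group and its two ring bonds, and it is a stereocentre drawn with one configuration. Counted from the minimum at the reactant end of the path: electronic energies, gas phase, geometries from B3LYP-D3(BJ)/def2-SVP throughout. +0.6 kcal/mol: by so much this step's barrier moves from B3LYP/def2-SVP, 94.2 kcal/mol, to B3LYP-D3(BJ)/def2-SVP, 94.8 kcal/mol. In its class, 96 steps computed alike, the same change comes to -0.3 kcal/mol in the median and to between -1.0 kcal/mol and +0.2 kcal/mol in eight of ten: this step lies over the upper end of that span. The class's median move, -0.3 kcal/mol, is small: what counts on a next step of this class computed alike is the allowance: the barrier at B3LYP/def2-SVP with the median added came within 0.7 kcal/mol of the barrier at B3LYP-D3(BJ)/def2-SVP in eight of ten or more of these steps. On this step itself 94.2 kcal/mol with the median added gives 93.9 kcal/mol, 0.9 kcal/mol from the 94.8 kcal/mol at B3LYP-D3(BJ)/def2-SVP: outside that allowance; with nothing added the two barriers lie 0.6 kcal/mol apart; this step is one of the 96 steps counted.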